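`CC[C:9]1=[CH:1][CH:5]=[CH:4][C@@H:6]1[SiH:2](C)C`

One bond has to be made and one broken: Si2-C4 forms and Si2-C6 breaks, and the silicon atom thereby passes from one ring carbon to its neighbour. The other four changes lie in the ring itself: C6-C9 rises to a double bond, C5-C1 rises to a double bond, C4-C5 drops to a single bond and C1-C9 drops to a single bond.

The reactant is `CC[C:9]1=[CH:1][CH:5]=[CH:4][C@@H:6]1[SiH:2](C)C`. Its skeleton is a five-membered carbon ring with two double bonds. Going round that ring, the atoms run C9, C1, C5, C4, C6 and back to C9. C6 is the saturated ring carbon: it carries a hydrogen and the dimethylsilyl group, whose silicon atom Si2 holds one hydrogen and two methyl groups. C9 carries the ethyl group, so the carbon with the ethyl group stands directly next to the carbon with the silyl group. C1, C5 and C4 each carry one hydrogen. C6 thus has two ring neighbours, C9 with its ethyl group and C4 with its hydrogen, and the silicon moves to C4.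

The product is `CC[C:9]1=[CH:6][C@@H:4]([SiH:2](C)C)[CH:5]=[CH:1]1`. It keeps the five-membered carbon ring and its two double bonds, but the positions of those double bonds differ from the reactant. C4 is now the saturated ring carbon, and it carries its hydrogen and the dimethylsilyl group. C6 keeps its hydrogen and now belongs to a ring double bond. The ethyl group stays on C9, and C6 stands between C9 and C4. C5 and C1 each keep their hydrogen. The two methyl groups and the hydrogen stay on Si2 throughout.

A card of this reaction's class is counted over 43 reactions that we have computed ourselves, each with a path that joins its two ends; each is, as drawn, a [1,5]-sigmatropic shift of a silyl group around a cyclopentadiene ring; all of them are computed here along the path that moves the silyl group from the saturated ring carbon to the neighbouring ring carbon on the side away from the ring's other group, and start from a 5-(dimethylsilyl)cyclopentadiene with a group at position 1, a 5-silylcyclopentadiene with a group at position 1 or a 5-(trimethylsilyl)cyclopentadiene with a group at position 1. The level is ωB97M-V/def2-TZVP//B3LYP-D3(BJ)/def2-SVP in the gas phase, the energies are electronic, and a barrier counts from the minimum at the reactant end of the path. Eight of ten barriers of the card lie between 12.3 kcal/mol and 14.3 kcal/mol; the median is 12.8 kcal/mol. Tried on its own members, each left out in turn, the median of the others misses the calculated barrier by 0.7 kcal/mol on the mean; 91% of these estimates lie within two kcal/mol. The card's estimate for this reaction, made without it, comes to 12.8 kcal/mol. Computed for this reaction itself, the barrier is 13.2 kcal/mol. Against the card's middle eight tenths this barrier lies inside the span. The estimate is 0.4 kcal/mol too low; this miss is about as large as the card's mean error, 0.7 kcal/mol. At the saddle point, for Si2-C4 eight of ten of the card's reactions have 2.14 Å to 2.20 Å, the card estimates 2.15 Å, and the calculation gives 2.16 Å; for Si2-C6 eight of ten of the card's reactions have 2.14 Å to 2.19 Å, the card estimates 2.16 Å, and the calculation gives 2.19 Å. The saddle point is central, judged by how far the bond changes have come.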